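`C/[C:3](=[CH:2]/[C:4](C(F)(F)F)=[O:6])[O:8][C:7](=O)c1ccccc1F>>C[C:3](/[CH:2]=[C:4](/C(F)(F)F)[O:6][C:7](=O)c1ccccc1F)=[O:8]`

`CC(C)[C:7](=O)[O:8]/[C:3](C)=[CH:2]\[C:4](C(F)(F)F)=[O:6]>>CC(C)[C:7](=O)[O:6]/[C:4](C(F)(F)F)=[CH:2]\[C:3](C)=[O:8]`

As drawn, from left to right, either reaction is a 1,5-shift of an acyl group between the two oxygens of an enol ester of a 1,3-dicarbonyl compound.

Both reactions share one backbone and one reacting core. A methyl group sits on C3, C3 is double-bonded to C2, C2 carries one hydrogen and is bonded to C4, and C4 carries a trifluoromethyl group and a carbonyl oxygen, O6. C3 also carries O8, the ester oxygen, and O8 is bonded to C7, the acyl carbon, which has its own carbonyl oxygen. In both the 2-fluorophenyl member and the isopropyl member, this acyl carbon crosses from one oxygen to the other: the O6-C7 bond forms and the O8-C7 bond breaks. Along the chain, C3-O8 rises to a double bond, C2-C3 drops to a single bond, C4-C2 rises to a double bond, and O6-C4 drops to a single bond.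

The one group that differs is the one on C7. In the 2-fluorophenyl member, C7 carries a benzene ring with a fluorine on the ring carbon next to the point of attachment. In the isopropyl member, C7 carries an isopropyl group, bonded through its central carbon. Either group sits directly on the atom that makes one bond to oxygen and breaks another.

Each product has a methyl ketone at C3, with O8 as its carbonyl oxygen, and an enol ester at C4, where O6 links the carbon bearing the trifluoromethyl group to C7.

The zero of both barriers is the reactant at its lowest located minimum; at 1.0 kcal/mol or less a gap counts as too close to call; each structure is the one optimised at B3LYP-D3(BJ)/def2-SVP, whatever the level of its energy; the kind of energy and the medium stay the same throughout: electronic energy, in the gas phase.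

At B3LYP/def2-SVP the barrier is 14.3 kcal/mol for the 2-fluorophenyl member and 12.7 kcal/mol for the isopropyl member: the two lie 1.6 kcal/mol apart, and the isopropyl member has the lower barrier.

For the 2-fluorophenyl member the barrier at B3LYP-D3(BJ)/def2-SVP is 13.8 kcal/mol, for the isopropyl member it is 12.4 kcal/mol; between the two lies a gap of 1.4 kcal/mol, the isopropyl member being the lower.

The 2-fluorophenyl member's barrier moves by -0.5 kcal/mol from B3LYP/def2-SVP to B3LYP-D3(BJ)/def2-SVP, the isopropyl member's by -0.3 kcal/mol; the isopropyl member's barrier less the 2-fluorophenyl member's makes a gap of -1.6 kcal/mol before the change and of -1.4 kcal/mol after, a move of 0.2 kcal/mol.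

Over 311 counted pairs, made of 235 reactions of this class, the median size of a barrier's move is 0.6 kcal/mol, that of a gap's move 0.2 kcal/mol; 1.0 kcal/mol or less holds for eight of ten gaps; among the 179 pairs with a called gap at B3LYP/def2-SVP the order is the same at B3LYP-D3(BJ)/def2-SVP for 159, the other way round for none and too close to call for 20; this pair is one of those counted.

With a further pair of the class in view, the gap at B3LYP-D3(BJ)/def2-SVP is estimated as the gap at B3LYP/def2-SVP, plus or minus 1.0 kcal/mol in eight cases of ten; the barriers themselves move at least twice as far: 0.6 kcal/mol in the median against 0.2 kcal/mol; the 1.0 kcal/mol comes from the spread of the gaps' moves and holds nothing of the error of either level.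

Worked on this pair: a move of 0.2 kcal/mol, within the 1.0 kcal/mol that eight of ten keep; and the order stands: the lower barrier is the isopropyl member's at B3LYP/def2-SVP and at B3LYP-D3(BJ)/def2-SVP.

How often such an estimate holds was counted on some computed cases of the class; for further cases it may hold less often.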